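As drawn, the reactant `[CH:9]#[C:8][C@H:3]([CH:1]=O)CO` gathers three groups on one saturated, stereogenic carbon, C3: the formyl group with its carbon C1, a hydroxymethyl group, and the ethynyl unit made of C8 and the terminal carbon C9. The product `O=[CH:1][CH:9]=[C:8]=[CH:3]CO` carries the formyl group on C9. The labelled equation, `O=[CH:1][C@H:3](CO)[C:8]#[CH:9]>>O=[CH:1][CH:9]=[C:8]=[CH:3]CO`, shows what this requires. C3-C1 breaks and C1-C9 forms. C3-C8 rises to a double bond, and C8-C9 drops to a double bond, so that C3, C8 and C9 end as an allene with the aldehyde attached at one terminus and the hydroxymethyl-bearing carbon at the other. At the transition state the reacting atoms C1, C3, C8 and C9 form a ring of four atoms.

What would one expect from these structures alone? A forecaster reasoned that C1 should bridge the three-carbon unit while bound weakly to both of its ends. It reasoned that the alkyne would have to bend away from linearity and that a carbon-carbon single bond would be given up against only weak compensation from the incoming one. With no lone pair and no charge to assist, the forecaster expected a high barrier. The forecaster thought the hydroxymethyl group would be a spectator. The product should profit from conjugation of the aldehyde with the allene, so the forecaster expected a step somewhat favourable in energy and a transition state near the middle of the path. The forecaster argued that C1 would have to lift off C3 in order to reach across the alkyne, so that the breaking bond should change ahead of the forming one. The path was nonetheless expected to run as one continuous stage.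

Two conventions are needed to follow the computed path. For the energies, barriers are counted from the minimum at the reactant end of the path; unless something else is named they are given in electronic energy, in the gas phase, at B3LYP-D3(BJ)/def2-SVP. For the bonding, by bond order is meant the Wiberg bond order in the IAO basis, by charge the IAO charge.

The place to look near the reactant end is the position of C1 relative to its two partners: 1% into the stretch of the path in which the bonds change, the electronic energy at B3LYP-D3(BJ)/def2-SVP in the gas phase stands at 19.0 kcal/mol above the minimum at the reactant end of the path; C1-C9 is 2.56 Å long (bond order 0.07), C3-C1 is 1.55 Å long (0.91).

Where along this stretch does the energy peak, and how high? The top of the path corresponds to a barrier of 54.2 kcal/mol in electronic energy above the minimum at the reactant end of the path at B3LYP-D3(BJ)/def2-SVP in the gas phase. A single-point evaluation on the same geometries yields a barrier of 55.5 kcal/mol in electronic energy above the minimum at the reactant end of the path at ωB97M-V/def2-TZVP//B3LYP-D3(BJ)/def2-SVP in the gas phase. As to the height, the blind forecast of 58.0 kcal/mol for the barrier in electronic energy above the minimum at the reactant end of the path at B3LYP-D3(BJ)/def2-SVP in the gas phase lies 3.8 kcal/mol over the calculated value. Regarding the location of the saddle point, the blind forecast that the transition state would be central holds: judged by how far the bond changes have come, the transition state is central.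

Beyond the top, the same two distances from C1 remain the quantities to watch, now toward the product end: 76% into the stretch of the path in which the bonds change, the electronic energy at B3LYP-D3(BJ)/def2-SVP in the gas phase stands at 17.4 kcal/mol above the minimum at the reactant end of the path; C1-C9 is 1.53 Å long (bond order 0.92), C3-C1 is 2.66 Å long (0.07).

Two questions about the course of the bond changes remain. The blind forecast that the path would run in one stage holds: along the path the bonds change in one stage. On the sequence of the two bonds to C1, the forecast that C3-C1 would change before C1-C9 along the path stays open: the calculation does not settle it.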